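`Cl[c:2]1o[cH:7][cH:8][cH:3]1.C=CC(=O)[CH:6]=[CH2:4]`

I start with the drawn structures. Each furan carries one group on C2, the ring carbon next to the ring oxygen, and C2 is a reacting atom. The other carbon next to that oxygen is C7, and it carries a hydrogen. Between them run C3 and C8, each with a hydrogen. The four furans are `Clc1ccco1`, `CSc1ccco1`, `COc1ccco1` and `Brc1ccco1`. The partner never changes: the ketone `C=CC(=O)[CH:6]=[CH2:4]`. One vinyl arm of it reacts. C6 is the carbon of that arm that carries the carbonyl, and C4 is its methylene end. The second vinyl arm stays as drawn.

I write out one case with labels: `Cl[c:2]1o[cH:7][cH:8][cH:3]1.C=CC(=O)[CH:6]=[CH2:4]>>C=CC(=O)[C@@H:6]1[C@@H:7]2O[C@@:2](Cl)([CH:3]=[CH:8]2)[CH2:4]1`. Now I count the changes. Two bonds form, C2-C4 and C7-C6. C2-C4 joins the substituted ring carbon to the methylene end. C7-C6 joins the unsubstituted carbon next to the ring oxygen to the carbon that carries the carbonyl. Nothing breaks. C3-C8 rises to a double bond. C2-C3 and C8-C7 each drop to a single bond, and C4-C6 drops to a single bond as well. At the transition state the reacting atoms C2, C3, C8, C7, C6 and C4 form a ring of six atoms. In the product `C=CC(=O)[C@H:6]1[CH2:4][C@:2]2(Cl)[CH:3]=[CH:8][C@H:7]1O2` the ring oxygen bridges C2 and C7, and C2 still carries its group.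

What differs? Only the group on C2. The chloro and bromo members put a halogen there, with nothing else attached to it. The methylthio and methoxy members put sulfur or oxygen there, and that atom carries a methyl group. That gives me two pairs. In all four, the variable group stands directly on a carbon that takes up a new bond. C7 and the ketone stay the same throughout.

Before any energy, I retell a blind forecast made from the structures alone. The forecaster reasoned that the furan would be the electron-rich side and the enone the electron-poor side. Whatever raised the filled orbital of the diene should then lower the barrier, and whatever pulled density out of the ring should raise it. The forecaster judged that the methoxy group would be the strongest pi donor. The forecaster expected that the methoxy member would have the lowest barrier. The methylthio group should also donate through a sulfur lone pair, but the forecaster thought that its overlap with the ring would be poorer, so it should sit just above methoxy. The forecaster reasoned that the two halogens would withdraw by induction with only weak lone-pair return, so both should be slower than the oxygen and sulfur members. The forecaster judged that bromine would withdraw less from the ring than chlorine, so the bromo member should stay below the chloro member. The forecaster expected that the chloro member would have the highest barrier of the four.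

Now I need a footing for the energies. What follows is electronic energy at ωB97M-V/def2-TZVP on geometries from B3LYP-D3(BJ)/def2-SVP in the gas phase wherever nothing else is named, with each barrier counted from the separated molecules. The members are compared by their exo transition states, and the endo ones are left out.

How high is each climb? The blind forecast that the barriers would rise in the order the methoxy member, the methylthio member, the bromo member and the chloro member holds as far as the calculation tells them apart: in rising order of the barrier in electronic energy above the separated molecules at ωB97M-V/def2-TZVP//B3LYP-D3(BJ)/def2-SVP in the gas phase: the methoxy member, 15.6 kcal/mol; the methylthio member, 17.0 kcal/mol, and the bromo member, 17.3 kcal/mol, and the chloro member, 17.3 kcal/mol, about the same. Across the four I note a range of 1.7 kcal/mol between the lowest and the highest value of the barrier in electronic energy above the separated molecules at ωB97M-V/def2-TZVP//B3LYP-D3(BJ)/def2-SVP in the gas phase in the series.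

What else changes from member to member? I take one quantity at a time, and the reaction energy comes up now. In rising order of the reaction energy in electronic energy between the separate, relaxed molecules of the two sides at ωB97M-V/def2-TZVP//B3LYP-D3(BJ)/def2-SVP in the gas phase: the methoxy member, -18.0 kcal/mol, and the bromo member, -17.6 kcal/mol, and the chloro member, -17.6 kcal/mol, about the same; the methylthio member, -15.6 kcal/mol.

Next, geometry. I go to the saddle point and look at the bond to the carbon that carries the carbonyl. In rising order of the length of C7-C6 at the transition state: the methoxy member, 2.31 Å, and the methylthio member, 2.32 Å, about the same; the bromo member, 2.38 Å, and the chloro member, 2.38 Å, about the same. On the substituted carbon I find a C2-C4 distance of 1.96 Å at the transition state of the chloro member and a C2-C4 distance of 1.94 Å at the transition state of the methylthio member. The remaining two give a C2-C4 distance of 1.96 Å at the transition state of the methoxy member and a C2-C4 distance of 1.96 Å at the transition state of the bromo member.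

I want a second measure of the same two bonds. By bond order is meant the Wiberg bond order in the IAO basis, at B3LYP-D3(BJ)/def2-SVP. C2-C4 stands at 54% of its change in bond order at the transition state of the chloro member, and C7-C6 stands at 31% of its change in bond order. The sulfur group brings its own pair: C2-C4 stands at 56% of its change in bond order at the transition state of the methylthio member, and C7-C6 stands at 34% of its change in bond order. Then C2-C4 stands at 54% of its change in bond order at the transition state of the methoxy member, and C7-C6 stands at 34% of its change in bond order. The pair for bromine completes the set: C2-C4 stands at 54% of its change in bond order at the transition state of the bromo member, and C7-C6 stands at 31% of its change in bond order.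

One question remains: where does the saddle point sit on the path? The transition state is central in all four members.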